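What has to be made here, and what has to be given up? Between `CC[c:5]1[cH:4]cc[c:6]([O:10][CH2:3][CH:11]=[CH2:8])[cH:9]1` and `CC[C:5]1=[CH:4]C=C[C:6](=[O:10])[C@@H:9]1[CH2:8][CH:11]=[CH2:3]` the list can be read off the drawings. C9-C8 forms, joining the ring carbon next to the oxygen-bearing C6 to the terminal methylene of the allyl group. O10-C3 breaks, and the allyl chain leaves the oxygen. Around these two events the bonds are redrawn. C6-O10 rises to a double bond, and the ether oxygen becomes a ketone oxygen. C3-C11 rises to a double bond, while C11-C8 drops to a single bond; the allyl fragment ends up attached through its other end. The product is a cyclohexadienone in which C9 carries four substituents, one of them a hydrogen, and the ethyl group stays on C5 next to it.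

What does the saddle point look like? In the optimised structure, found at B3LYP-D3(BJ)/def2-SVP, six of the labelled atoms, C9, C8, C11, C3, O10 and C6, make up a ring of boat shape, and a bond that changes lies outside that ring.

A sceptic now asks what any height quoted for this step refers to. A convention has to be fixed: what follows is electronic energy at B3LYP-D3(BJ)/def2-SVP in the gas phase wherever nothing else is named, with each barrier counted from the reactant at its lowest located minimum.

The next thing to know is how the number depends on the level at which the energy is evaluated, with the structures kept as they were optimised. What does an exchange of the method do when the basis set is kept? Here going from B3LYP-D3(BJ)/def2-SVP to ωB97X-D/def2-SVP//B3LYP-D3(BJ)/def2-SVP, in electronic energy in the gas phase, raises the barrier, counted from the reactant at its lowest located minimum, by 8.4 kcal/mol. And what if the basis set is exchanged as well? In that case going from B3LYP-D3(BJ)/def2-SVP to ωB97X-D/6-311+G(d,p)//B3LYP-D3(BJ)/def2-SVP, in electronic energy in the gas phase, raises the barrier, counted from the reactant at its lowest located minimum, by 5.0 kcal/mol.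

Only with the shifts in hand is it worth asking for the heights themselves. At the geometry's own level the calculation gives a 36.9 kcal/mol barrier in electronic energy above the reactant at its lowest located minimum at B3LYP-D3(BJ)/def2-SVP in the gas phase. The single point that keeps the basis set yields a 45.3 kcal/mol barrier in electronic energy above the reactant at its lowest located minimum at ωB97X-D/def2-SVP//B3LYP-D3(BJ)/def2-SVP in the gas phase. The remaining single point returns a 41.9 kcal/mol barrier in electronic energy above the reactant at its lowest located minimum at ωB97X-D/6-311+G(d,p)//B3LYP-D3(BJ)/def2-SVP in the gas phase.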